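How far apart do the two computed barriers of this step stand, and what do I allow for on a next step of its class?

Let us begin with the groups on the ring, as the reaction draws them: `Cc1ccc(-[c:6]2[n:9][n:3][n:2](C)[n:4]2)cc1>>Cc1ccc([C:6]#[N+:4][N-:2]C)cc1.[N:9]#[N:3]`. C6 bears a para-methylphenyl group and N2 bears a methyl group, while N9, N3 and N4 carry no substituent. As drawn, from left to right, this step is a loss of dinitrogen from a 2,5-disubstituted tetrazole to a nitrile imine.

The ring of `Cc1ccc(-[c:6]2[n:9][n:3][n:2](C)[n:4]2)cc1` has five atoms, and it runs C6, N9, N3, N2, N4 and back to C6. That places N4 between the two substituted atoms, with N9 and N3 as the neighbouring pair on the other side. Two ring bonds break, C6-N9 and N2-N3. These two breaks cut the pair N9 and N3 out of the ring, and it leaves as `[N:9]#[N:3]`, with a triple bond between N9 and N3. The other product, `C[N-:2][N+:4]#[C:6]c1ccc(C)cc1`, is an open chain: C6 now bears a triple bond to N4, N4 a formal positive charge, and N2 a formal negative charge next to its methyl group.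

Geometries from B3LYP-D3(BJ)/def2-SVP; on them electronic energies in the gas phase, barriers from the minimum at the reactant end of the path. From B3LYP-D3(BJ)/def2-SVP to B3LYP-D3(BJ)/def2-TZVP this step's barrier goes from 44.0 kcal/mol to 40.3 kcal/mol: by -3.7 kcal/mol. Over 64 steps of the class, computed alike, that change has a median of -3.4 kcal/mol; its middle eight tenths run from -3.7 kcal/mol to -3.3 kcal/mol: this step lies at the lower edge of that span. The rule to carry over to a next step of this class computed alike: barrier at B3LYP-D3(BJ)/def2-SVP plus the class's median gives the barrier at B3LYP-D3(BJ)/def2-TZVP, within 0.3 kcal/mol for eight of ten or more of the steps counted. This step's own two misses: 3.7 kcal/mol with nothing added, 0.3 kcal/mol with the median added (40.6 kcal/mol against 40.3 kcal/mol); the second is within the allowance. This step belongs to the 64 steps counted.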